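In `C[C:6]1=[CH:3]C[CH:2]=[CH:5]1.CCC[CH:8]=[O:7]>>CCC[C@@H:8]1[C@@H:2]2C[C@@H:3]([C:6](C)=[CH:5]2)[O:7]1`, the five-membered ring carries a methyl group on C6, and C6 stands next to C3. C3 and C2 are the two ends of the four-carbon unit that runs through C6 and C5, and a methylene carbon in the ring links them. On the other partner, a propyl chain sits on the carbonyl carbon C8, which is bonded to O7. As drawn, from left to right, this step is a hetero-Diels-Alder reaction of a diene with a heterodienophile. Two bonds form: C2-C8 and C3-O7. C5-C6 rises to a double bond, while C2-C5, C6-C3 and C8-O7 each drop to a single bond. The reacting atoms form a ring of six atoms at the transition state, which is exo with respect to the propyl group.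

The forecaster reasoned that a carbonyl group would be a poor dienophile, with a strong carbon-oxygen pi bond and oxygen lone pairs of no help to the cyclic overlap. A ring held in the reactive cisoid geometry should help. The methyl group on C6 should push electron density into the diene and lower the barrier. The propyl chain on C8 was thought to neither activate nor deactivate the carbonyl group. The forecaster reasoned that converting the carbonyl pi bond and one carbon-carbon pi bond into two sigma bonds would be favorable. It reasoned that the strong carbon-oxygen pi bond and the bicyclic ether would offset much of that gain, and that the methyl group would add a small extra stabilization of the alkene. The forecaster expected a downhill step.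

Unless something else is named, barriers are counted from the separated molecules and given in electronic energy, in the gas phase, at ωB97M-V/def2-TZVP//B3LYP-D3(BJ)/def2-SVP. The calculation gives a barrier of 23.3 kcal/mol above the separated molecules, in electronic energy at ωB97M-V/def2-TZVP//B3LYP-D3(BJ)/def2-SVP in the gas phase. The blind forecast of 26.0 kcal/mol for the barrier in electronic energy above the separated molecules at ωB97M-V/def2-TZVP//B3LYP-D3(BJ)/def2-SVP in the gas phase proved 2.7 kcal/mol too high.

The same saddle point can be quoted in other kinds of energy. The zero-point term comes first and yields a barrier of 25.7 kcal/mol above the separated molecules, in electronic energy with zero-point energy at ωB97M-V/def2-TZVP//B3LYP-D3(BJ)/def2-SVP in the gas phase. Enthalpy is next, with a barrier of 24.8 kcal/mol above the separated molecules, in enthalpy at ωB97M-V/def2-TZVP//B3LYP-D3(BJ)/def2-SVP in the gas phase. The step to free energy brings a barrier of 38.8 kcal/mol above the separated molecules, in free energy (harmonic, 1 atm) at ωB97M-V/def2-TZVP//B3LYP-D3(BJ)/def2-SVP in the gas phase. Going from electronic energy to free energy (harmonic, 1 atm) at B3LYP-D3(BJ)/def2-SVP in the gas phase raises the barrier, counted from the separated molecules, by 15.5 kcal/mol. A separate treatment of the low modes yields a barrier of 39.3 kcal/mol above the separated molecules, in free energy (low modes after Grimme, 1 atm) at ωB97M-V/def2-TZVP//B3LYP-D3(BJ)/def2-SVP in the gas phase. The standard state of a free energy for dissolved molecules is a fixed concentration of unit molarity, not a fixed pressure. On that scale the harmonic treatment comes to a barrier of 36.9 kcal/mol above the separated molecules, in free energy (harmonic, 1 M) at ωB97M-V/def2-TZVP//B3LYP-D3(BJ)/def2-SVP in the gas phase. The low-mode treatment comes to a barrier of 37.4 kcal/mol above the separated molecules, in free energy (low modes after Grimme, 1 M) at ωB97M-V/def2-TZVP//B3LYP-D3(BJ)/def2-SVP in the gas phase.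

The step leads to a reaction energy that comes to -3.6 kcal/mol between the minima at the two ends of the path, in electronic energy at B3LYP-D3(BJ)/def2-SVP in the gas phase. The same path has a reaction energy that comes to -6.6 kcal/mol between the minima at the two ends of the path, in electronic energy at ωB97M-V/def2-TZVP//B3LYP-D3(BJ)/def2-SVP in the gas phase. The two sides have a reaction energy that comes to -11.4 kcal/mol between the separate, relaxed molecules of the two sides, in electronic energy at ωB97M-V/def2-TZVP//B3LYP-D3(BJ)/def2-SVP in the gas phase. The blind forecast of -12.0 kcal/mol for the reaction energy in electronic energy between the separate, relaxed molecules of the two sides at ωB97M-V/def2-TZVP//B3LYP-D3(BJ)/def2-SVP in the gas phase proved 0.6 kcal/mol too low, which counts as a hit.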